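A: Read the reactant `C[C:2](C)=[C:4]([C:6](=O)CN)[NH2:5]` as drawn. C2 carries two methyl groups and is double-bonded to C4. C4 bears the amino group N5 and the carbonyl carbon C6, and on the other side of C6 sits an aminomethyl arm.

B: Which bonds change on channel 1?

A: C6-C2 forms and C6-C4 breaks. The acyl group sits on C4 in the reactant and on C2 in the product `C[C:2](C)([C-:4]=[NH2+:5])[C:6](=O)CN`. C4 is drawn there with a negative formal charge, double-bonded to a positively charged N5, and C2-C4 has dropped to a single bond. The reacting atoms C2, C4 and C6 make a ring of three at the saddle point.

B: And channel 2?

A: With the labels of `C[C:2](C)=[C:4](N)[C:6](=O)[CH2:9]N`, C9 is the methylene carbon of the aminomethyl arm. C9-C2 forms and C9-C6 breaks. In the product `C[C:2](C)([CH2:9]N)[C:4](N)=[C:6]=O` C2-C4 has dropped to a single bond and C6-C4 is drawn double, so C6 stands between two double bonds, one of them to oxygen. The ring of reacting atoms is C2, C4, C6 and C9, four atoms.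

B: What would one say from the structures alone?

A: The forecaster reasoned that an acyl group should migrate well, since its carbonyl oxygen could take up electron density in a bridged transition state. It reasoned that the amino lone pair should stabilise the divalent carbon of the product, and that the transition state should inherit this. For channel 2 the forecaster argued that a saturated carbon would have nothing to conjugate with. It thought that giving up a strong bond to a carbonyl carbon and building a cumulated system should cost a good deal. The forecaster expected that channel 1 would have the lower barrier by a clear margin.

B: Before energies, how far have the bonds come at each saddle point?

A: A word on the measure: bond orders are Wiberg bond orders in the IAO basis, at B3LYP-D3(BJ)/def2-SVP on the data set's geometries. On channel 1, C6-C2 has made 59% of its change in bond order at the transition state of channel 1, and C6-C4 has made 51% of its change in bond order. The calculation gives a synchronicity of 0.93 at the transition state of channel 1.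

B: Channel 2?

A: There C9-C2 has made 32% of its change in bond order at the transition state of channel 2, and C9-C6 has made 63% of its change in bond order. The calculation gives a synchronicity of 0.67 at the transition state of channel 2.

B: Side by side, then.

A: On the evenness of the two changes, the synchronicity at the transition state of channel 2, 0.67, is smaller than that at the transition state of channel 1, 0.93. On the average, the mean share of their change in bond order that the two forming and breaking bonds have made at the transition state of channel 1, 55%, is larger than that at the transition state of channel 2, 48%. On position, the transition state is central in both channels.

B: Now the heights. By what convention?

A: The convention is this: unless something else is named, an energy here is an electronic energy at B3LYP-D3/TZVP in the gas phase, and a barrier is counted from the reactant as the data set optimised it on its own. The energies are the RGD1 data set's own, at B3LYP-D3/TZVP; the set assigned each saddle point to its reaction with a trained classifier and reports no path followed from any of them at a DFT level; bond orders and charges are ours, at B3LYP-D3(BJ)/def2-SVP on the data set's geometries.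

B: Which barrier stands where?

A: By the calculation, the blind forecast that channel 1 would have the lower barrier holds: the barrier in electronic energy at B3LYP-D3/TZVP in the gas phase (above the reactant as the data set optimised it on its own) on channel 2, 75.0 kcal/mol, is higher than that on channel 1, 59.0 kcal/mol.

B: And the gap itself?

A: The calculation finds that the barrier in electronic energy at B3LYP-D3/TZVP in the gas phase (above the reactant as the data set optimised it on its own) of channel 2 lies 16.0 kcal/mol above that of channel 1. On its size, the blind forecast of 12.0 kcal/mol for the gap by which channel 1 would lie below the other, both barriers taken in electronic energy at B3LYP-D3/TZVP in the gas phase (above the reactant as the data set optimised it on its own), came out 4.0 kcal/mol too small.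

B: How do the two product sides compare?

A: The calculation finds that the reaction energy in electronic energy at B3LYP-D3/TZVP in the gas phase (between the molecules of the two sides, each as the data set optimised it on its own) on channel 1, 35.6 kcal/mol, is higher than that on channel 2, 14.7 kcal/mol.

B: The verdict between the two?

A: On the barriers, channel 1 is favoured over channel 2, of the channels that the data set holds from this reactant.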